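Which groups sit on or next to the reacting atoms? The trimethylsilyl member is drawn as `C[Si](C)(C)[C:6]#[N+:1][O-:4].CO[C:8]#[CH:3]>>CO[c:8]1[c:6]([Si](C)(C)C)[n:1][o:4][cH:3]1`, and the isopropyl member as `CC(C)[C:6]#[N+:1][O-:4].CO[C:8]#[CH:3]>>CO[c:8]1[c:6](C(C)C)[n:1][o:4][cH:3]1`. In both, a nitrile oxide meets an alkyne that carries a methoxy group on C8 and a hydrogen on C3. C6 of the nitrile oxide holds the group that varies. C6-C8 forms and O4-C3 forms. The drawn product has a ring of five atoms.

What exactly is changed? One group, and it stands directly on C6, an atom that takes on a new bond. Its new partner, C8, is the atom that bears the methoxy group. Everything else in the two pairs of molecules is alike.

What should this group do to the barrier? The forecaster reasoned that the methoxy alkyne would act as donor and the nitrile oxide as acceptor. It reasoned that the barrier would depend on how low the empty orbital of the dipole would lie and how easily the dipole would bend at C6. It expected the isopropyl group to raise that orbital as a mild donor. It expected the trimethylsilyl group to lower that orbital through its long, polarizable carbon-silicon bond and to ease the bending at C6. The forecaster thought the long bond to silicon would hold the silyl methyls further from C8 than the isopropyl methyls. Both effects should point the same way. It expected the trimethylsilyl member to have the lower barrier and guessed a definite size for the gap.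

What follows is electronic energy at ωB97M-V/def2-TZVP on geometries from B3LYP-D3(BJ)/def2-SVP in the gas phase, with each barrier counted from the separated molecules, wherever nothing else is named. On the direction: the blind forecast that the trimethylsilyl member would have the lower barrier does not hold: the barrier in electronic energy above the separated molecules at ωB97M-V/def2-TZVP//B3LYP-D3(BJ)/def2-SVP in the gas phase for the isopropyl member, 14.6 kcal/mol, is lower than that for the trimethylsilyl member, 19.6 kcal/mol. The blind forecast of 2.0 kcal/mol for the gap by which the trimethylsilyl member would lie below the other, both barriers taken in electronic energy above the separated molecules at ωB97M-V/def2-TZVP//B3LYP-D3(BJ)/def2-SVP in the gas phase, came out 7.0 kcal/mol too large.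

How far apart do the two members stand? The barrier in electronic energy above the separated molecules at ωB97M-V/def2-TZVP//B3LYP-D3(BJ)/def2-SVP in the gas phase of the trimethylsilyl member lies 5.0 kcal/mol above that of the isopropyl member.

What do the two transition states look like? In each member the reacting atoms form a ring of five atoms. Bond orders are Wiberg bond orders in the IAO basis, at B3LYP-D3(BJ)/def2-SVP. The transition state is early in both members.

The varied group stands on C6. The bonds to ask about are C6-C8 and O4-C3. How far has each of them come? On these bonds, the two members are about the same in the mean share of their change in bond order that the two forming bonds have made, the share of its change in bond order that C6-C8 has made, the share of its change in bond order that O4-C3 has made and the synchronicity, all at the transition state.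

Where does the step end? The reaction energy in electronic energy between the separate, relaxed molecules of the two sides at ωB97M-V/def2-TZVP//B3LYP-D3(BJ)/def2-SVP in the gas phase for the isopropyl member, -87.4 kcal/mol, is lower than that for the trimethylsilyl member, -73.4 kcal/mol.

What do the barriers come to at the level of the geometries? The barrier in electronic energy above the separated molecules at B3LYP-D3(BJ)/def2-SVP in the gas phase for the trimethylsilyl member, 14.2 kcal/mol, is higher than that for the isopropyl member, 9.8 kcal/mol.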